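Study notes, one step, two partners. On the alkene `CO[C:6]1=[CH:3]CCCC1` a methoxy group sits on C6, and the neighbouring ring carbon C3 carries one hydrogen; both carbons belong to a six-membered ring. On the other partner `[CH:8]#[N+:4][O-:9]`, C8 carries only a hydrogen, N4 has the formal plus charge and O9 the formal minus charge. As drawn: `[CH:8]#[N+:4][O-:9].CO[C:6]1=[CH:3]CCCC1>>CO[C@:6]12CCCC[C@H:3]1[CH:8]=[N:4][O:9]2`. The step drawn here, read from left to right, is a 1,3-dipolar cycloaddition of a nitrile oxide to an alkene.

Reading the drawing, C8-C3 forms, O9-C6 forms, C8-N4 drops from a triple to a double bond, and C3-C6 drops to a single bond. The methoxy group stays on C6. At the transition state the reacting atoms form a ring of five atoms: C8, N4, O9, C6 and C3.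

The forecaster reasoned that a dipole this small would react readily with only a hydrogen on C8. It thought the methoxy group would raise the alkene's donor orbital and narrow the gap to the dipole's acceptor orbital. The forecaster expected some cost on the other side, since O9-C6 would have to form at a substituted carbon and the six-membered ring would have to pucker. For the overall energy, the forecaster argued that two new single bonds in place of two pi components would make the step strongly exothermic. It expected the new ring and the lost conjugation at the methoxy-bearing carbon to temper that.

For the climb itself, energies are given in electronic energy at ωB97M-V/def2-TZVP//B3LYP-D3(BJ)/def2-SVP in the gas phase, unless something else is named, and a barrier is counted from the separated molecules. The calculation gives this saddle point a barrier in electronic energy above the separated molecules at ωB97M-V/def2-TZVP//B3LYP-D3(BJ)/def2-SVP in the gas phase that comes to 17.4 kcal/mol. On the height of the climb, the blind forecast of 11.0 kcal/mol for the barrier in electronic energy above the separated molecules at ωB97M-V/def2-TZVP//B3LYP-D3(BJ)/def2-SVP in the gas phase was 6.4 kcal/mol too low.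

Move the zero to the minimum at the reactant end of the path, and the same saddle point has a barrier in electronic energy above the complex of the two partners at ωB97M-V/def2-TZVP//B3LYP-D3(BJ)/def2-SVP in the gas phase that comes to 17.5 kcal/mol. Counted from the complex of the two partners the barrier in electronic energy at B3LYP-D3(BJ)/def2-SVP in the gas phase is 2.1 kcal/mol higher than counted from the separated molecules. One caution: in a basis of this size each partner borrows the other's basis functions once the two are close, which lowers the complex and the transition state by a few kcal/mol against the separated molecules (basis-set superposition).

Next question: what happens to the barrier when the geometries stay put and only the method of the energy changes? With the saddle point and the minima on both sides kept as optimised at B3LYP-D3(BJ)/def2-SVP, the barrier in electronic energy above the separated molecules in the gas phase comes to 10.9 kcal/mol at B3LYP-D3(BJ)/def2-SVP, 19.1 kcal/mol at M06-2X/def2-TZVP, 11.7 kcal/mol at PBE0-D3(BJ)/def2-SVP and 17.4 kcal/mol at ωB97M-V/def2-TZVP. Two shifts against the optimisation method go into these notes. Going from B3LYP-D3(BJ)/def2-SVP to M06-2X/def2-TZVP//B3LYP-D3(BJ)/def2-SVP, in electronic energy in the gas phase, raises the barrier, counted from the separated molecules, by 8.2 kcal/mol. Going from B3LYP-D3(BJ)/def2-SVP to PBE0-D3(BJ)/def2-SVP//B3LYP-D3(BJ)/def2-SVP, in electronic energy in the gas phase, moves the barrier, counted from the separated molecules, by 0.8 kcal/mol, which counts as about the same.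

The step ends at the fused product `CO[C@]12CCCC[C@H]1C=NO2`. The path closes with a reaction energy of -50.4 kcal/mol in electronic energy between the minima at the two ends of the path at ωB97M-V/def2-TZVP//B3LYP-D3(BJ)/def2-SVP in the gas phase. The calculation also has a reaction energy of -41.3 kcal/mol in electronic energy between the minima at the two ends of the path at B3LYP-D3(BJ)/def2-SVP in the gas phase. Next comes a reaction energy of -51.8 kcal/mol in electronic energy between the separate, relaxed molecules of the two sides at ωB97M-V/def2-TZVP//B3LYP-D3(BJ)/def2-SVP in the gas phase. The blind forecast of -45.0 kcal/mol for the reaction energy in electronic energy between the separate, relaxed molecules of the two sides at ωB97M-V/def2-TZVP//B3LYP-D3(BJ)/def2-SVP in the gas phase was 6.8 kcal/mol too high.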